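`[CH3:6][OH:3].C/[CH:5]=[N:8]/c1ccc(F)cc1>>[CH2:6]=[O:3].C[CH2:5][NH:8]c1ccc(F)cc1`

`[CH3:6][OH:3].C/[CH:5]=[N:8]/c1ccc(OC(F)(F)F)cc1>>[CH2:6]=[O:3].C[CH2:5][NH:8]c1ccc(OC(F)(F)F)cc1`

One class holds both reactions shown: taken from left to right as drawn, either one is an uncatalysed transfer of two hydrogens from an alcohol to an imine.

Methanol stands on the left-hand side of both the fluoro member and the trifluoromethoxy member, and formaldehyde stands on the right-hand side of both. Beside the methanol on the left is an imine: C5 carries a methyl group and a hydrogen and is joined by a double bond to N8, and N8 carries a benzene ring. Beside the formaldehyde on the right is a secondary amine: N8 holds an ethyl group, the benzene ring and a hydrogen. The right-hand side has two bonds that the left-hand side lacks, H6-C5 and H3-N8. Two bonds of the left-hand side are gone, H6-C6 and O3-H3. C6-O3 rises to a double bond, and C5-N8 drops to a single bond. The one group that differs between the members is the substituent on the benzene ring: a fluorine atom in the fluoro member, a trifluoromethoxy group in the trifluoromethoxy member. On each side it sits on the ring carbon opposite the one that bears N8. That places it further off: it stands on no atom whose bonds change and next to none, with the ring between it and N8.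

What is compared throughout is the reaction energy at B3LYP-D3(BJ)/def2-SVP in the gas phase; one definition serves both members: right-hand side less left-hand side, taken between the separate, relaxed molecules of the two sides; lower means more negative or less positive, and a lower member is named only where the two differ by more than 1.0 kcal/mol; the structures of reactants and products were optimised once, at B3LYP-D3(BJ)/def2-SVP, and their harmonic frequencies come from that level too; zero-point correction means adding, for each molecule, the energy that its harmonic vibrations keep at absolute zero.

Taken in electronic energy, the reaction energy is -3.1 kcal/mol in the fluoro member's case and -4.4 kcal/mol in the trifluoromethoxy member's; the two differ by 1.3 kcal/mol, with the trifluoromethoxy member the lower.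

For the reaction energy in the zero-point-corrected energy the calculation returns -3.2 kcal/mol for the fluoro member and -4.5 kcal/mol for the trifluoromethoxy member; the two differ by 1.3 kcal/mol, with the trifluoromethoxy member the lower.

The trifluoromethoxy member's reaction energy less the fluoro member's equals the energy of an exchange on paper, in which the trifluoromethoxy member's reaction runs forwards and the fluoro member's backwards.

The step from electronic energy to the zero-point-corrected energy changes the reaction energy of the fluoro member by -0.1 kcal/mol and that of the trifluoromethoxy member by -0.1 kcal/mol: the difference stays at -1.3 kcal/mol, the same to the tenth.

From 123 reactions of this class 133 pairs were formed and counted: the median sizes are 0.3 kcal/mol for the shift of a reaction energy and 0.2 kcal/mol for the change of a difference; in eight pairs out of ten the change stays at 0.3 kcal/mol or less; of 91 pairs with a lower member in electronic energy, that member is still the lower in the zero-point-corrected energy in 90, the other one in none, and the call is too close in 1; this pair was itself counted.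

Looking ahead to the next pair of this class, no correction is applied: the difference in electronic energy is taken over in the zero-point-corrected energy, and eight times out of ten that misses by 0.3 kcal/mol or less; in 90 of the 91 ranked pairs the lower member stays the same; one reaction energy alone shifts by 0.3 kcal/mol in the median, more than the 0.2 kcal/mol of a difference but short of double; whether the harmonic treatment is right in itself, these counts do not say.

The rule holds exactly here: the difference is the same to the tenth at both settings; the trifluoromethoxy member stays the lower member, in electronic energy and in the zero-point-corrected energy.

How often such an estimate holds was counted on some computed cases of the class; for further cases it may hold less often.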